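At the reactant end of the path stand two molecules, the azomethine ylide `CC/[CH:4]=[N+:1](/C)[CH2-:8]` and the alkene `C/[CH:5]=[CH:2]/C(F)(F)F`. The reaction as drawn is `CC/[CH:4]=[N+:1](/C)[CH2-:8].C/[CH:5]=[CH:2]/C(F)(F)F>>CC[C@@H:4]1[N:1](C)[CH2:8][C@@H:5](C)[C@@H:2]1C(F)(F)F`. As drawn, from left to right, this step is a 1,3-dipolar cycloaddition of an azomethine ylide to an alkene.

In the ylide, N1 carries a positive formal charge and a methyl group. It is joined by a double bond to C4, which bears an ethyl group, and by a single bond to C8, a methylene end with a negative formal charge. In the alkene, a double bond joins C5, which bears a methyl group, to C2, which bears the trifluoromethyl group. Comparing the two sides of the drawing shows what is at stake. C4-C2 forms and C8-C5 forms, so each new bond joins one end of the ylide to one carbon of the alkene, and a ring of five atoms closes: N1, C4, C2, C5 and C8. In the same step C4-N1 drops to a single bond and C2-C5 drops to a single bond. The formal charges on N1 and C8 are gone on the product side, in `CC[C@H:4]1[C@@H:2](C(F)(F)F)[C@H:5](C)[CH2:8][N:1]1C`, where the ethyl group stays on C4, the trifluoromethyl group on C2 and the methyl group on C5. The transition state on this path is endo, with the methyl group of the alkene as the reference group.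

The drawing leaves open how high the path climbs and where its highest point lies. Unless something else is named, barriers are counted from the complex of the two partners and given in electronic energy, in the gas phase, at B3LYP-D3(BJ)/def2-SVP. Bond orders are Wiberg bond orders in the IAO basis. The path runs in two stages through a single transition state, with no minimum between them.

The atoms to watch along the path are C4 and C2, and C8 and C5. The point at 1% of the stretch of the path in which the bonds change has an electronic energy at B3LYP-D3(BJ)/def2-SVP in the gas phase of 0.9 kcal/mol above the complex of the two partners, with 3.02 Å for C4-C2 (bond order 0.06), 2.90 Å for C8-C5 (0.08).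

Where does the transition state lie? The transition state comes at 33% of the stretch of the path in which the bonds change. How high does it stand? The climb comes out as a barrier of 2.4 kcal/mol above the complex of the two partners, in electronic energy at B3LYP-D3(BJ)/def2-SVP in the gas phase. Beside it stands a barrier of 4.7 kcal/mol above the complex of the two partners, in electronic energy at ωB97M-V/def2-TZVP//B3LYP-D3(BJ)/def2-SVP in the gas phase. How far have the two forming bonds come at the transition state? The two forming bonds have made 21% of their change in bond order at the transition state, on average: by that measure (under 40% early, over 60% late) it is early; where it lies on the way, in per cent of the stretch, is another measure.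

The same two bonds, C4-C2 and C8-C5, are the ones to inspect on the product side of the transition state. The point at 75% of the stretch of the path in which the bonds change has an electronic energy at B3LYP-D3(BJ)/def2-SVP in the gas phase of 20.5 kcal/mol below the complex of the two partners, with 2.20 Å for C4-C2 (bond order 0.65), 1.74 Å for C8-C5 (0.86).

From the point at 75% of that stretch the energy has 38.6 kcal/mol yet to fall to the minimum at the product end of the path. The calculation gives a reaction energy that comes to -59.1 kcal/mol between the minima at the two ends of the path, in electronic energy at B3LYP-D3(BJ)/def2-SVP in the gas phase.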